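Both members share one skeleton, drawn for the hydrogen member as `[H]/[N:1]=[CH:7]/[O:5]/[CH:8]=C\C` and for the amino member as `[H]/[N:1]=[C:7](\N)[O:5]/[CH:8]=C\C`. A propenyl group hangs by its vinylic carbon C8 on the oxygen O5. O5 is bonded to C7, and C7 carries a double bond to N1, which bears one hydrogen. In the products, `C/C=[CH:8]/[NH:1][CH:7]=[O:5]` and `C/C=[CH:8]/[NH:1][C:7](N)=[O:5]`, C8 is bonded to N1. Between reactant and product, C8-N1 forms and C8-O5 breaks, C7-O5 rises to a double bond, and C7-N1 drops to a single bond. N1 and O5 are both attached to C7, so the reacting atoms N1, C7, O5 and C8 form a ring of four atoms at the transition state. The one position that varies is C7, which bears a hydrogen in one member and an amino group in the other. C7 gains and loses no bond of its own. It sits next to both heteroatoms between which C8 changes place, and it is one corner of the four-membered ring.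

From the structures alone, the forecaster reasoned that C7 would carry a partial positive charge in the four-membered ring. It reasoned that the amino group would act as a pi donor placed directly on that carbon. The donor was expected to stabilise C7 at the transition state and to push electron density onto N1, which should make N1 a stronger nucleophile toward C8. The forecaster argued that the hydrogen on C7 would offer none of this help. On that reasoning the amino member was expected to need the smaller climb, with a clear gap between the two.

To put energies on the two members a convention is needed: the level is B3LYP-D3/TZVP in the gas phase and the energies are given in electronic energy, unless something else is named; a barrier is counted from the reactant as the data set optimised it on its own. The energies are the RGD1 data set's own, at B3LYP-D3/TZVP; the set assigned each saddle point to its reaction with a trained classifier and reports no path followed from any of them at a DFT level; bond orders and charges are ours, at B3LYP-D3(BJ)/def2-SVP on the data set's geometries. On the two barriers: the blind forecast that the amino member would have the lower barrier holds: the barrier in electronic energy at B3LYP-D3/TZVP in the gas phase (above the reactant as the data set optimised it on its own) for the amino member, 75.3 kcal/mol, is lower than that for the hydrogen member, 79.0 kcal/mol. The calculation sets the two side by side: the barrier in electronic energy at B3LYP-D3/TZVP in the gas phase (above the reactant as the data set optimised it on its own) of the amino member lies 3.7 kcal/mol below that of the hydrogen member. On the size of the gap: the blind forecast of 4.0 kcal/mol for the gap by which the amino member would lie below the other, both barriers taken in electronic energy at B3LYP-D3/TZVP in the gas phase (above the reactant as the data set optimised it on its own), came out 0.3 kcal/mol too large, which counts as a hit.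

Next come the two saddle points. For both, the transition state is central in both members. The changed group stands on C7, beside O5 and N1. For the bond from C8 to oxygen the calculation gives a difference: C8-O5 at the transition state of the amino member, 1.92 Å, is shorter than that bond at the transition state of the hydrogen member, 1.98 Å. Charges need a definition: the charges are IAO charges and the bond orders are of Wiberg's kind, in the IAO basis, at B3LYP-D3(BJ)/def2-SVP on the data set's geometries. Several further quantities of the ring can be taken at once: the two members are about the same in the C8-N1 distance, the charge on C8 and the charge on O5, all at the transition state. For the product side the calculation finds that the reaction energy in electronic energy at B3LYP-D3/TZVP in the gas phase (between the molecules of the two sides, each as the data set optimised it on its own) for the hydrogen member, -21.9 kcal/mol, is higher than that for the amino member, -23.7 kcal/mol. There remains the nitrogen that receives C8, where the calculation finds that the charge on N1 at the transition state of the amino member, -0.52 e, is more negative than that at the transition state of the hydrogen member, -0.47 e. Which charge at the transition state goes with the barrier in this pair? In this pair the lower barrier in electronic energy at B3LYP-D3/TZVP in the gas phase goes with the more negative charge on N1 at the transition state.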